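`[Pd+:6]<-1([C@@H:3](C(=O)OC)[CH2:4]c2c(Nc3cc(C)[nH]n3)nc(nc2)N[C@H](c2ccc(F)cc2)C)<-[P:1](CC[P:2]1(C(C)C)C(C)C)(C(C)C)C(C)C>>[PdH+:6]<-1<-2(<-[CH:4](c3c(Nc4n[nH]c(C)c4)nc(nc3)N[C@H](c3ccc(cc3)F)C)=[CH:3]2C(OC)=O)<-[P:2](C(C)C)(CC[P:1]1(C(C)C)C(C)C)C(C)C`

Begin at the far end of the drawing, with the fluorophenyl ring, whose fluorine stands para to the point of attachment. That ring hangs from a stereogenic carbon that also bears a methyl group and an amino nitrogen. The nitrogen leads to the pyrimidine carbon between the ring nitrogens. Further round that ring, another carbon carries a second amino nitrogen, and this one links to a pyrazole ring with a methyl group and a hydrogen on one ring nitrogen. The neighbouring pyrimidine carbon is bonded to C4, which carries H4 and is bonded to C3. C3 bears a methyl ester and is bonded to Pd6, where the walk ends, and P1 and P2 also sit on the metal.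

As drawn, the step is a beta-hydride elimination at cationic palladium. The atoms that move lie at this end of the walk, around the metal and the ester-bearing carbon chain. OrbMol v2 (a neural network potential) produced both energies and geometries. As drawn, Pd6-H4 forms, and C4-H4 breaks; C4 joins Pd6 as part of the bound alkene. The ligands on Pd6 at the start include bis(diisopropylphosphino)ethane.

The drawing leaves several matters open. How does H4 stand toward the metal at the start? Though it is not drawn, at the start H4 and C4 are already held by Pd6, an agostic contact. Which atoms face each other across Pd6? On Pd6, C3 lies opposite P1 at the start and the former H4 opposite P2 at the end; forms with the ligands rearranged were left out. Which way do the ester and the pyrimidine lie on the alkene? The bound alkene ends with its two groups on opposite sides of the double bond. What charge does the whole complex carry? The complex carries one positive charge in all, with no counterion.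

The geometry follows the travelling hydrogen first. At the start C4-H4 is 1.19 Å, at the transition state 1.70 Å, and Pd6-H4 goes from 1.59 Å at the saddle to 1.57 Å at the end. Meanwhile, Pd6-C4 goes from 2.32 Å at the start to 2.29 Å at the saddle point. The carbon framework moves with it: Pd6-C3 runs from 2.06 Å through 2.16 Å at the transition state to 2.29 Å, and C3-C4 goes from 1.50 Å at the start to 1.41 Å at the saddle point and to 1.37 Å at the end. The chelate shifts as well: Pd6-P2 runs from 2.26 Å at the start to 2.33 Å in the transition state and to 2.38 Å at the end, and Pd6-P1 passes from 2.33 Å through 2.28 Å at the saddle to 2.23 Å.

With the shape in hand, the energies remain. OrbMol v2 was fitted to ωB97M-V/def2-TZVPD, and a small network taught at that level on like steps corrected its electronic energies. Zero-point energy is not part of the electronic energies, while a hydrogen moves in this step. The measure is gas-phase electronic energy, from the starting minimum. The step takes a climb of 4.0 kcal/mol to the saddle point. The barrier is that of a single starting conformer. The end minus the start comes to -0.7 kcal/mol, and the two count as level.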